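The reaction as drawn is `C1C[C:8](=[CH2:1])[C:3]1=[CH2:4].N#Cc1cccc([CH:5]=[O:2])c1>>N#Cc1cccc([C@@H:5]2[CH2:4][C:3]3=[C:8](CC3)[CH2:1][O:2]2)c1`.

What sits on the reacting atoms? In the first molecule, a four-membered ring holds C3 and C8 side by side, bonded to each other. Each of them carries an exocyclic methylene end: C4 on C3 and C1 on C8. The other two ring carbons are plain methylene groups. In the second molecule, C5 is an aldehyde carbon: it bears O2 by a double bond, one hydrogen and a benzene ring. That ring carries a cyano group in the meta position to C5.

Which bonds change? The product has two new bonds, C4-C5 and C1-O2. A six-membered ring closes through C5, C4, C3, C8, C1 and O2, and it shares C3-C8 with the four-membered ring. C3-C8 rises to a double bond. C4-C3 drops to a single bond, C8-C1 drops to a single bond, and C5-O2 drops to a single bond.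

As drawn, from left to right, this step is a hetero-Diels-Alder reaction of a diene with a heterodienophile.

Where does the calculation stand? At the saddle point the reacting atoms form a ring of six atoms, in an endo transition state. That saddle point and the minima on both sides were optimised at B3LYP-D3(BJ)/def2-SVP, and every other level here is a single point on those structures. What does each other level do to the barrier, and how high is the barrier at each of them?

Unless something else is named, an energy here is an electronic energy at B3LYP-D3(BJ)/def2-SVP in the gas phase and a barrier is counted from the separated molecules.

Take the shifts, beginning with the level that changes the basis set alone. From B3LYP-D3(BJ)/def2-SVP to B3LYP-D3(BJ)/def2-TZVP//B3LYP-D3(BJ)/def2-SVP the barrier, counted from the separated molecules, rises by 3.9 kcal/mol; both barriers are in electronic energy in the gas phase.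

Two levels remain, M06-2X/6-311+G(d,p) and M06-2X/def2-TZVP. What does each of them do? From B3LYP-D3(BJ)/def2-SVP to M06-2X/6-311+G(d,p)//B3LYP-D3(BJ)/def2-SVP the barrier, counted from the separated molecules, rises by 2.9 kcal/mol; both barriers are in electronic energy in the gas phase. For the second of the two, from B3LYP-D3(BJ)/def2-SVP to M06-2X/def2-TZVP//B3LYP-D3(BJ)/def2-SVP the barrier, counted from the separated molecules, rises by 4.6 kcal/mol; both barriers are in electronic energy in the gas phase.

That settles the shifts. How high is the barrier itself at each level? Keeping the structures of the saddle point and of the minima on both sides as B3LYP-D3(BJ)/def2-SVP gave them, the barrier in electronic energy above the separated molecules in the gas phase is 17.5 kcal/mol at B3LYP-D3(BJ)/def2-SVP, 21.4 kcal/mol at B3LYP-D3(BJ)/def2-TZVP, 20.4 kcal/mol at M06-2X/6-311+G(d,p) and 22.1 kcal/mol at M06-2X/def2-TZVP.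

One question is left: what separates the two sides of the reaction? The calculation gives a reaction energy of -19.3 kcal/mol between the separate, relaxed molecules of the two sides, in electronic energy at B3LYP-D3(BJ)/def2-SVP in the gas phase. Next in the same order stands a reaction energy of -13.2 kcal/mol between the separate, relaxed molecules of the two sides, in electronic energy at B3LYP-D3(BJ)/def2-TZVP//B3LYP-D3(BJ)/def2-SVP in the gas phase. Then comes a reaction energy of -23.3 kcal/mol between the separate, relaxed molecules of the two sides, in electronic energy at M06-2X/6-311+G(d,p)//B3LYP-D3(BJ)/def2-SVP in the gas phase. The list closes with a reaction energy of -22.6 kcal/mol between the separate, relaxed molecules of the two sides, in electronic energy at M06-2X/def2-TZVP//B3LYP-D3(BJ)/def2-SVP in the gas phase.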